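`C/[CH:8]=[CH:2]/[CH:5]=[CH2:4].COC(OC)[CH:3]=[O:6]`

Notes on one diene and four aldehydes. The diene is `[CH2:4]=[CH:5]/[CH:2]=[CH:8]/C`: C8 carries a methyl group, and C4 is a bare methylene end. Every partner is an aldehyde, with a hydrogen and one varied group on C3, and with the oxygen O6 doubly bonded to C3. Written out for the dimethoxymethyl member, the reaction is `C/[CH:8]=[CH:2]/[CH:5]=[CH2:4].COC(OC)[CH:3]=[O:6]>>COC(OC)[C@@H:3]1[C@H:8](C)[CH:2]=[CH:5][CH2:4][O:6]1`.

Two bonds form in every member, C8-C3 and C4-O6, and the reacting atoms form a ring of six atoms at the transition state. C3-O6 drops to a single bond, and C2-C5 rises to a double bond. C8-C2 and C5-C4 each drop to a single bond.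

What differs is the group on C3, right on a reacting atom. The dimethoxymethyl group has two methoxy groups on the carbon next to C3. The 1,3-dioxolan-2-yl group, in `[O:6]=[CH:3]C1OCCO1`, has two oxygens on that same carbon, tied into a five-membered ring. Those two form a pair as drawn. The difluoromethyl group, in `[O:6]=[CH:3]C(F)F`, has two fluorines in the places of those oxygens. The oxazol-2-yl group, in `[O:6]=[CH:3]c1ncco1`, joins a five-membered ring to C3 through the ring carbon between oxygen and nitrogen.

What would each group do to the barrier? The forecaster reasoned that the barrier would depend mainly on how strongly the group made C3 electrophilic. It expected that the difluoromethyl group would give the lowest barrier, because two fluorines would pull density from the carbonyl and the group would be small. The forecaster thought that the oxazol-2-yl group would come second, because part of its conjugation would already be present in the aldehyde. It judged that the two oxygen-bearing groups would pull less strongly than fluorine and would come next. The forecaster argued that the tied-back 1,3-dioxolan-2-yl group would give a slightly lower barrier than the dimethoxymethyl group, whose two freely rotating methoxy arms would get in the way.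

Unless the sentence names something else, read every energy as electronic energy at ωB97M-V/def2-TZVP on geometries from B3LYP-D3(BJ)/def2-SVP in the gas phase and every barrier as measured from the separated molecules.

Now the barriers. The blind forecast that the barriers would rise in the order the difluoromethyl member, the oxazol-2-yl member, the 1,3-dioxolan-2-yl member and the dimethoxymethyl member does not hold: in rising order of the barrier in electronic energy above the separated molecules at ωB97M-V/def2-TZVP//B3LYP-D3(BJ)/def2-SVP in the gas phase: the 1,3-dioxolan-2-yl member, 20.4 kcal/mol, and the difluoromethyl member, 20.6 kcal/mol, about the same; the oxazol-2-yl member, 22.4 kcal/mol, and the dimethoxymethyl member, 23.2 kcal/mol, about the same. The spread across the four comes to a range of 2.8 kcal/mol between the lowest and the highest value of the barrier in electronic energy above the separated molecules at ωB97M-V/def2-TZVP//B3LYP-D3(BJ)/def2-SVP in the gas phase in the series. Beside it stands a range of 3.8 kcal/mol between the lowest and the highest value of the barrier in electronic energy above the separated molecules at B3LYP-D3(BJ)/def2-SVP in the gas phase in the series.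

Does the reaction energy go along with the barrier here? In rising order of the reaction energy in electronic energy between the separate, relaxed molecules of the two sides at ωB97M-V/def2-TZVP//B3LYP-D3(BJ)/def2-SVP in the gas phase: the difluoromethyl member, -32.2 kcal/mol; the 1,3-dioxolan-2-yl member, -29.4 kcal/mol, and the dimethoxymethyl member, -29.2 kcal/mol, about the same; the oxazol-2-yl member, -25.2 kcal/mol. Among the four members, in every pair that differs in both, the lower barrier in electronic energy above the separated molecules at ωB97M-V/def2-TZVP//B3LYP-D3(BJ)/def2-SVP in the gas phase goes with the lower reaction energy between the separate, relaxed molecules of the two sides; in one further pair the barrier differs though the reaction energy does not.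

Now C4-O6 at the transition state. In rising order of the length of C4-O6 at the transition state: the oxazol-2-yl member, 1.94 Å; the dimethoxymethyl member, 2.00 Å; the 1,3-dioxolan-2-yl member, 2.04 Å, and the difluoromethyl member, 2.06 Å, about the same. Among the four members, in every pair that differs in both, the lower barrier in electronic energy above the separated molecules at ωB97M-V/def2-TZVP//B3LYP-D3(BJ)/def2-SVP in the gas phase goes with the longer C4-O6 distance at the transition state.

Now C8-C3. The optimised structures have a C8-C3 distance of 2.03 Å at the transition state of the 1,3-dioxolan-2-yl member and a C8-C3 distance of 2.05 Å at the transition state of the difluoromethyl member. The other two have a C8-C3 distance of 2.07 Å at the transition state of the dimethoxymethyl member and a C8-C3 distance of 2.11 Å at the transition state of the oxazol-2-yl member. Among the four members, in every pair that differs in both, the lower barrier in electronic energy above the separated molecules at ωB97M-V/def2-TZVP//B3LYP-D3(BJ)/def2-SVP in the gas phase goes with the shorter C8-C3 distance at the transition state; in one further pair the barrier differs though that distance does not.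

Bond orders come next: the bond orders are of Wiberg's kind, in the IAO basis, at B3LYP-D3(BJ)/def2-SVP. In the oxazol-2-yl member, C8-C3 has made 43% of its change in bond order at the transition state of the oxazol-2-yl member, and C4-O6 has made 43% of its change in bond order. Turning to the difluoromethyl member, C8-C3 has made 46% of its change in bond order at the transition state of the difluoromethyl member, and C4-O6 has made 34% of its change in bond order. For the position along the path, the transition state is central in all four members.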